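`[H]/[C-:4]=[N+:6](\C)[C:1]#N`

A: Start with the bonds. C4-C1 forms and N6-C1 breaks. The reactant is `[H]/[C-:4]=[N+:6](\C)[C:1]#N`, the product `C/[N:6]=[CH:4]/[C:1]#N`.

B: Read the drawing for me. Where does the cyano group sit at each end?

A: In the reactant N6 carries a formal positive charge and holds three partners: the methyl group, the cyano carbon C1, and C4. C4 carries the formal negative charge and one hydrogen. In the product the cyano group stands on C4, and N6 keeps only the methyl group and its double bond to C4.

B: So the cyano group moves from N6 to the neighbouring atom. Which atoms take part at the saddle point?

A: C1, C4 and N6. The reacting atoms form a ring of three atoms there.

B: Then my questions. Do the two bonds change in one go, or one after the other? Where on the path does the transition state lie? And how high is it?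

A: We walk from the reactant end. Two conventions come in at this point. On the energies, what follows is electronic energy at B3LYP-D3(BJ)/def2-SVP in the gas phase wherever nothing else is named, with each barrier counted from the minimum at the reactant end of the path. On the bonding, the bond orders are of Wiberg's kind, in the IAO basis.

B: Fine. Take a point close to the start of the stretch. What I want to see there is the distance from C4 to the cyano carbon, and what N6 still holds of it.

A: 5% into the stretch of the path in which the bonds change, the electronic energy at B3LYP-D3(BJ)/def2-SVP in the gas phase stands at 20.1 kcal/mol above the minimum at the reactant end of the path; C4-C1 is 1.98 Å long (bond order 0.14), N6-C1 is 1.37 Å long (1.05).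

B: Noted. Now the sequence of the two bonds.

A: Followed through the computed bond orders, along the path C4-C1 changes before N6-C1.

B: Can you pin each of them to a place?

A: Yes. C4-C1 reaches half of its change at 37% of the stretch of the path in which the bonds change, and N6-C1 reaches half of its change at 66% of that stretch.

B: And the saddle point itself?

A: In the calculation, the transition state comes at 40% of that stretch.

B: What does the top cost?

A: The path's own level gives a barrier of 35.0 kcal/mol in electronic energy above the minimum at the reactant end of the path at B3LYP-D3(BJ)/def2-SVP in the gas phase.

B: Is there a second opinion on the same geometry?

A: A single-point energy yields a barrier of 38.8 kcal/mol in electronic energy above the minimum at the reactant end of the path at ωB97M-V/def2-TZVP//B3LYP-D3(BJ)/def2-SVP in the gas phase.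

B: Does anything interrupt the way across, a second hump or a resting place?

A: As computed, the path has a single stage.

B: Then go on to the product end. Look at the same two distances once more, and at the energy that remains.

A: 94% into the stretch of the path in which the bonds change, the electronic energy at B3LYP-D3(BJ)/def2-SVP in the gas phase stands at 7.0 kcal/mol above the minimum at the reactant end of the path; C4-C1 is 1.43 Å long (bond order 1.08), N6-C1 is 1.84 Å long (0.18).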